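In the step `N#C[C:9]1=[CH:6][CH:2]=[CH:7]C1.c1coc([CH:5]=[S:3])n1>>N#C[C@@:9]12C[C@@H:7]([CH:2]=[CH:6]1)[C@@H:5](c1ncco1)[S:3]2`, the cyano group sits on C9, one end of the diene, and the ring methylene joins C9 to C7, the other end. The thiocarbonyl carbon C5 carries a five-membered ring holding oxygen and nitrogen, and it is doubly bonded to S3, which carries nothing else. The step drawn here, read from left to right, is a hetero-Diels-Alder reaction of a diene with a thiocarbonyl compound. Two bonds form, C7-C5 and C9-S3, and the reacting atoms make up a ring of six atoms at the transition state, which is endo. As drawn, C5-S3, C7-C2 and C6-C9 each drop to a single bond, and C2-C6 rises to a double bond.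

How high is the barrier of this step, from which starting point is it counted, and how far does the number move with the method and the medium? What follows is electronic energy at ωB97M-V/def2-TZVP on geometries from B3LYP-D3(BJ)/def2-SVP in the gas phase, with each barrier counted from the separated molecules, wherever nothing else is named. For this saddle point the calculation arrives at a barrier that comes to 6.0 kcal/mol above the separated molecules, in electronic energy at ωB97M-V/def2-TZVP//B3LYP-D3(BJ)/def2-SVP in the gas phase.

Two partners offer a second starting point, the complex that they form. Taken from that complex, the same saddle point carries a barrier that comes to 11.2 kcal/mol above the complex of the two partners, in electronic energy at ωB97M-V/def2-TZVP//B3LYP-D3(BJ)/def2-SVP in the gas phase. Both zeros can also be compared at the level used for the geometries. Counted from the complex of the two partners the barrier in electronic energy at B3LYP-D3(BJ)/def2-SVP in the gas phase is 7.5 kcal/mol higher than counted from the separated molecules. The depth of the complex is no sharp number here: in a double-zeta basis close partners borrow each other's basis functions, and that lowers both the complex and the transition state by a few kcal/mol against the separated molecules.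

How does the barrier respond to the method, with the geometries held fixed? On the geometries optimised at B3LYP-D3(BJ)/def2-SVP, the saddle point's and those of the minima on both sides, the barrier in electronic energy above the separated molecules in the gas phase comes to 2.8 kcal/mol at B3LYP-D3(BJ)/def2-SVP, 14.2 kcal/mol at B3LYP/6-31G(d), 6.3 kcal/mol at B3LYP-D3(BJ)/def2-TZVP, 6.4 kcal/mol at M06-2X/def2-TZVP and 6.0 kcal/mol at ωB97M-V/def2-TZVP. Each of these values can also be set against the level of the geometries. In the first comparison, from B3LYP-D3(BJ)/def2-SVP to B3LYP/6-31G(d)//B3LYP-D3(BJ)/def2-SVP the barrier, counted from the separated molecules, rises by 11.4 kcal/mol; both barriers are in electronic energy in the gas phase. In the second, from B3LYP-D3(BJ)/def2-SVP to B3LYP-D3(BJ)/def2-TZVP//B3LYP-D3(BJ)/def2-SVP the barrier, counted from the separated molecules, rises by 3.5 kcal/mol; both barriers are in electronic energy in the gas phase. In the third, from B3LYP-D3(BJ)/def2-SVP to M06-2X/def2-TZVP//B3LYP-D3(BJ)/def2-SVP the barrier, counted from the separated molecules, rises by 3.6 kcal/mol; both barriers are in electronic energy in the gas phase.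

What does a continuum medium in place of the gas phase do to the barrier? Acetonitrile comes first: at B3LYP-D3(BJ)/def2-SVP, in electronic energy, a conductor-like polarizable continuum model of acetonitrile in place of the gas phase moves the barrier, counted from the separated molecules, by 0.4 kcal/mol: the two values count as about the same. Its second model enters next: at B3LYP-D3(BJ)/def2-SVP, in electronic energy, the SMD (solvation model based on density) continuum model of acetonitrile in place of the gas phase raises the barrier, counted from the separated molecules, by 1.1 kcal/mol. Toluene comes after it: at B3LYP-D3(BJ)/def2-SVP, in electronic energy, a conductor-like polarizable continuum model of toluene in place of the gas phase moves the barrier, counted from the separated molecules, by 0.3 kcal/mol: the two values count as about the same. Its second model closes the series: at B3LYP-D3(BJ)/def2-SVP, in electronic energy, the SMD (solvation model based on density) continuum model of toluene in place of the gas phase raises the barrier, counted from the separated molecules, by 1.7 kcal/mol.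

Where does the step lead? The step has a -12.4 kcal/mol reaction energy between the minima at the two ends of the path, in electronic energy at B3LYP-D3(BJ)/def2-SVP in the gas phase. The calculation also gives a -21.0 kcal/mol reaction energy between the minima at the two ends of the path, in electronic energy at ωB97M-V/def2-TZVP//B3LYP-D3(BJ)/def2-SVP in the gas phase.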